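`C/[N+:10]([CH2-:7])=[CH:4]/[C:3](C)=[O:5].Cl[C:1]#[CH:8]`

Two bonds have to be made, C4-C8 and C7-C1, and no pair of atoms is parted: `C/[N+:10]([CH2-:7])=[CH:4]/[C:3](C)=[O:5].Cl[C:1]#[CH:8]>>C[N:10]1[CH2:7][C:1](Cl)=[CH:8][C@H:4]1[C:3](C)=[O:5]`. Take nothing on trust and read the left side atom by atom. In `[CH2-:7]/[N+:10](C)=[CH:4]\[C:3](C)=[O:5]` N10 bears a methyl group and the formal positive charge; it is doubly bonded to C4 and singly to C7, the methylene end with the formal negative charge. C4 carries one hydrogen and the acetyl group, with C3 as its carbonyl carbon and O5 as its oxygen. The second molecule, `[CH:8]#[C:1]Cl`, has a triple bond between C1, which bears the chlorine, and C8, which bears a hydrogen. On the right C7 is joined to C1 and C4 to C8, so a ring of five atoms closes: N10, C7, C1, C8, C4. C8-C1, triple on the left, is drawn double on the right, and C4-N10, double on the left, is drawn single. The chlorine stays on C1, C3 stays on C4, and O5 stays on C3.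

The step drawn here, read from left to right, is a 1,3-dipolar cycloaddition of an azomethine ylide to an alkyne.

A class name is a tag; the atoms still have to be followed one at a time. Before any figure is trusted, its terms need stating: unless something else is named, barriers are counted from the complex of the two partners and given in electronic energy, in the gas phase, at B3LYP-D3(BJ)/def2-SVP. Bond orders need the same care: the charges are IAO charges and the bond orders are of Wiberg's kind, in the IAO basis.

Where on the path does the transition state lie? 25% of the stretch of the path in which the bonds change lies before the transition state. How much of the bond change has it made? The two forming bonds have made 21% of their change in bond order at the transition state, on average: by that measure (under 40% early, over 60% late) it is early; where it lies on the way, in per cent of the stretch, is another measure. Along the path the bonds change in one stage. The transition state has the s-cis shape: the carbonyl group on C4 has O5 on the same side of its bond to C4 as the double bond C4-N10.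

How high is the saddle point? The calculation puts the climb at a barrier of 9.9 kcal/mol above the complex of the two partners, in electronic energy at B3LYP-D3(BJ)/def2-SVP in the gas phase. Right beside it stands a barrier of 11.6 kcal/mol above the complex of the two partners, in electronic energy at ωB97M-V/def2-TZVP//B3LYP-D3(BJ)/def2-SVP in the gas phase.

How far apart do C4 and C8 stand, and C7 and C1? At 25% of the stretch of the path in which the bonds change, the electronic energy at B3LYP-D3(BJ)/def2-SVP in the gas phase is 9.9 kcal/mol above the complex of the two partners, with C4-C8 at 2.59 Å (bond order 0.17), C7-C1 at 2.33 Å (0.25).

What do C4-C8 and C7-C1 show at the next point along the path? At 75% of that stretch the energy is -31.1 kcal/mol, with C4-C8 at 2.05 Å (bond order 0.68), C7-C1 at 1.56 Å (0.95). At 75% of that stretch the path is not yet at its end: the energy there lies 34.7 kcal/mol above the minimum at the product end of the path. The calculation gives a reaction energy of -65.8 kcal/mol between the minima at the two ends of the path, in electronic energy at B3LYP-D3(BJ)/def2-SVP in the gas phase.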